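The bonds to settle in `COC(=O)O[C:8]1=[CH:9][CH:4]=[CH:7][S:3][C:5]1(C)C>>COC(=O)O[C:8](/[CH:9]=[CH:4]\[CH:7]=[S:3])=[C:5](C)C` are quickly named: S3-C5 breaks, and no new bond forms between atoms that were apart. Reading round the drawn ring, S3-C7 rises to a double bond, C5-C8 rises to a double bond and C9-C4 rises to a double bond. C8-C9 drops to a single bond, and C4-C7 drops to a single bond. The six-membered ring holds sulfur, with C5 as its saturated carbon carrying two methyl groups, and C8 carrying the carbonate group through oxygen. Those groups stay where they are, and the chain ends at C7 with sulfur doubly bonded.

As drawn, from left to right, this step is a six-electron ring opening of a 2H-thiopyran, in which the bond from sulfur to the saturated ring carbon breaks, to an open-chain thiocarbonyl compound with a cis middle double bond.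

The saddle point and the minima on both sides were optimised at B3LYP-D3(BJ)/def2-SVP, and every other level here is a single point on those structures. A barrier quoted from a paper always belongs to some level, and a chemist planning around this ring wants to see what that means for one case. How high is the barrier at the geometry's own level? What do the two other levels give? Unless something else is named, an energy here is an electronic energy at B3LYP-D3(BJ)/def2-SVP in the gas phase and a barrier is counted from the reactant at its lowest located minimum. The calculation puts the ring opening at a 23.8 kcal/mol barrier above the reactant at its lowest located minimum, in electronic energy at B3LYP-D3(BJ)/def2-SVP in the gas phase. A single point on the same structures gives a 22.8 kcal/mol barrier above the reactant at its lowest located minimum, in electronic energy at B3LYP/6-31G(d)//B3LYP-D3(BJ)/def2-SVP in the gas phase. The third level returns a 29.9 kcal/mol barrier above the reactant at its lowest located minimum, in electronic energy at ωB97X-D/def2-SVP//B3LYP-D3(BJ)/def2-SVP in the gas phase.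

Now the open-chain product against the ring. The step carries a reaction energy of 12.2 kcal/mol between the reactant and the product, each at its lowest located minimum, in electronic energy at B3LYP-D3(BJ)/def2-SVP in the gas phase. The next level assigns a reaction energy of 7.1 kcal/mol between the reactant and the product, each at its lowest located minimum, in electronic energy at B3LYP/6-31G(d)//B3LYP-D3(BJ)/def2-SVP in the gas phase. The third level assigns a reaction energy of 16.3 kcal/mol between the reactant and the product, each at its lowest located minimum, in electronic energy at ωB97X-D/def2-SVP//B3LYP-D3(BJ)/def2-SVP in the gas phase.

What separates the barriers, level by level? From B3LYP-D3(BJ)/def2-SVP to B3LYP/6-31G(d)//B3LYP-D3(BJ)/def2-SVP the barrier, counted from the reactant at its lowest located minimum, moves by 1.0 kcal/mol: the two values count as about the same; both barriers are in electronic energy in the gas phase. For the remaining level, from B3LYP-D3(BJ)/def2-SVP to ωB97X-D/def2-SVP//B3LYP-D3(BJ)/def2-SVP the barrier, counted from the reactant at its lowest located minimum, rises by 6.1 kcal/mol; both barriers are in electronic energy in the gas phase.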